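Notes to self on one step. What the forecaster had: the drawn structures, the list of bonds that change and the question asked. What it lacked: every number of the calculation. The numbers come from OrbMol v2, a neural network potential.

The step as drawn: `O=C1C[C@@H](c2ccc([CH:6]=[O:5])cc2)CO1.O=[C:10]([C@H]1CCC[N:8]1[C:11]1=[CH:4]CCCC1)[OH:7]>>O=C1C[C@@H](c2ccc([C@@H:6]([OH:5])[C@@H:4]3CCCC/[C:11]3=[N+:8]3\CCC[C@@H]3[C:10](=O)[O-:7])cc2)CO1`

In kind, the step is an addition of a proline enamine to an aldehyde.

Reading the drawing first. In the substrate, C6 is the aldehyde carbon on the benzene ring, with O5 doubly bonded to it. In the cyclohexanone proline enamine, C4 and C11 are joined by a double bond, N8 of the proline ring is bonded to C11, and H7 sits on O7 of the carboxylic acid group. Two bonds form and one breaks: C6-C4 forms, O5-H7 forms and H7-O7 breaks. O5-C6 drops to a single bond, C11-C4 drops to a single bond and N8-C11 rises to a double bond. The product carries a formal positive charge on N8 and a formal negative charge on O7. No bond of the lactone ring is on the list.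

The forecaster pictured one tight cyclic arrangement in which the acid would deliver H7 to O5 while C4 attacked C6. The forecaster reasoned that separated charge would be poorly tolerated, so that the proton should move during carbon-carbon bond formation. It thought acid catalysis within the reacting pair would keep the barrier down. It also assumed that part of the attraction holding the reactants together would be lost in the tight cyclic structure. The forecaster concluded with a single figure for the barrier.

The forecaster reasoned that O5 would become strongly basic as C4 bonded to C6. It expected the carboxylate to be a much weaker base. Between two oxygens the proton should sit near the midpoint, and it should lean slightly toward O5 since the developing alkoxide would pull hard. The forecaster concluded with one length for O5-H7 and one for a stretched H7-O7.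

Now the calculation. Barriers start at the complex of the two partners and are given as gas-phase electronic energy, where nothing else is named.

Energies come first. The product carries a reaction energy of 8.5 kcal/mol, between the minima at the two ends of the path. Only one starting conformer was followed. The saddle point comes with a 19.4 kcal/mol barrier. The blind forecast of 11.0 kcal/mol for the barrier proved 8.4 kcal/mol too low. One correction fitted to DFT is in the numbers, the saddle point lowered by three tenths of a kcal/mol.

Next, how far each bond has changed. GFN2-xTB supplied the Wiberg bond orders. Around the carbon framework the saddle point shows a bond order of 0.50 for C6-C4 at the transition state, a bond order of 1.27 for C11-C4 and a bond order of 1.42 for N8-C11. The aldehyde group there has a bond order of 1.33 for O5-C6. Around the proton come a bond order of 0.31 for O5-H7, a bond order of 0.53 for H7-O7 and a bond order of 1.31 for O7-C10.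

Then the distances. The new carbon-carbon bond shows a C6-C4 distance of 1.92 Å, and the product has a C6-C4 distance of 1.59 Å at the product end of the path.

The question now is where H7 sits. The two outer pictures give an H7-O7 distance of 0.98 Å at the reactant end of the path and an O5-H7 distance of 1.00 Å at the product end of the path. The saddle point has an O5-H7 distance of 1.30 Å at the transition state. The forecast of 1.17 Å for O5-H7 proved 0.13 Å too short. The other bond to the proton shows an H7-O7 distance of 1.11 Å. The forecast of 1.25 Å for H7-O7 proved 0.14 Å too long. The potential mimics ωB97M-V/def2-TZVPD.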